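`[CH2:9]=[CH:5][CH:8]=[CH2:4].CC(=O)/[CH:6]=[CH:2]/C(F)(F)F`

Student: How far does the barrier of this cycloaddition depend on the level at which it is evaluated?

Start with the bonds. Two new bonds have to be made: C9-C6 forms and C4-C2 forms. They join the methylene ends of the diene `[CH2:9]=[CH:5][CH:8]=[CH2:4]` to the two alkene carbons of `CC(=O)/[CH:6]=[CH:2]/C(F)(F)F`. Of these alkene carbons, C6 bears the acetyl group and C2 bears the trifluoromethyl group. Within the diene, C9-C5 drops to a single bond and C8-C4 drops to a single bond, while C5-C8 rises to a double bond. In the other molecule, C6-C2 drops to a single bond. Written out with its labels, the step is `[CH2:9]=[CH:5][CH:8]=[CH2:4].CC(=O)/[CH:6]=[CH:2]/C(F)(F)F>>CC(=O)[C@H:6]1[CH2:9][CH:5]=[CH:8][CH2:4][C@@H:2]1C(F)(F)F`. The product `CC(=O)[C@H]1CC=CC[C@@H]1C(F)(F)F` is a cyclohexene that carries the acetyl group and the trifluoromethyl group on neighbouring carbons.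

At the saddle point the reacting atoms form a ring of six atoms. The diene is s-cis there, and the approach is endo.

Now to your question, which needs a convention before any energy is named. In what follows, the level is B3LYP-D3(BJ)/def2-SVP in the gas phase and the energies are given in electronic energy, unless something else is named; a barrier is counted from the separated molecules. The saddle point and the minima on both sides were optimised at that level, and each other level is a single point on those same structures.

What does the move to another level do to the barrier? How high is the barrier at each level? What does each level give for the reaction energy?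

Take the shifts one level at a time. For the first of the other levels, in electronic energy in the gas phase, the change from B3LYP-D3(BJ)/def2-SVP to M06-2X/6-311+G(d,p)//B3LYP-D3(BJ)/def2-SVP raises the barrier, counted from the separated molecules, by 3.7 kcal/mol. For the second, in electronic energy in the gas phase, the change from B3LYP-D3(BJ)/def2-SVP to ωB97X-D/def2-SVP//B3LYP-D3(BJ)/def2-SVP raises the barrier, counted from the separated molecules, by 4.1 kcal/mol.

With the shifts told, the barriers themselves come in the same order of levels: the barrier in electronic energy above the separated molecules in the gas phase, always with the saddle point and the minima on both sides as optimised at B3LYP-D3(BJ)/def2-SVP, comes to 6.4 kcal/mol at B3LYP-D3(BJ)/def2-SVP, 10.0 kcal/mol at M06-2X/6-311+G(d,p) and 10.5 kcal/mol at ωB97X-D/def2-SVP.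

The reaction energies remain. At the geometry's own level the calculation finds a reaction energy in electronic energy between the separate, relaxed molecules of the two sides at B3LYP-D3(BJ)/def2-SVP in the gas phase that comes to -49.2 kcal/mol. The first single point yields a reaction energy in electronic energy between the separate, relaxed molecules of the two sides at M06-2X/6-311+G(d,p)//B3LYP-D3(BJ)/def2-SVP in the gas phase that comes to -51.0 kcal/mol. The second single point yields a reaction energy in electronic energy between the separate, relaxed molecules of the two sides at ωB97X-D/def2-SVP//B3LYP-D3(BJ)/def2-SVP in the gas phase that comes to -57.0 kcal/mol.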